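`O=[N+]([O-])/[CH:1]=[CH:8]/[CH:5]=[CH2:3].CN1C(=O)[CH:7]=[CH:2]C1=O`

Look with me at the ring in which the bonds change: at the saddle point the reacting atoms C1, C8, C5, C3, C7 and C2 form a ring of six, and the approach is exo. Where do these atoms come from? Four of them belong to the nitro-substituted diene `O=[N+]([O-])/[CH:1]=[CH:8]/[CH:5]=[CH2:3]`, where C1 bears the nitro group and C3 is the methylene end. The other two, C7 and C2, are the ring alkene carbons of `CN1C(=O)[CH:7]=[CH:2]C1=O`, each next to a carbonyl group.

What has to happen? Read it off the product `CN1C(=O)[C@@H:7]2[CH2:3][CH:5]=[CH:8][C@@H:1]([N+](=O)[O-])[C@@H:2]2C1=O`. C3-C7 forms and C1-C2 forms. C3-C5 drops to a single bond, C8-C1 drops to a single bond, and C7-C2 drops to a single bond. C5-C8 rises to a double bond. A new six-membered carbon ring now shares an edge with the five-membered imide ring.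

The saddle point and the minima on both sides were optimised at B3LYP-D3(BJ)/def2-SVP; every other level you will meet is a single point on those structures. How high is the barrier at each level, and by how much does each level differ from the geometry's own? Before any energy, the convention: what follows is electronic energy at B3LYP-D3(BJ)/def2-SVP in the gas phase wherever nothing else is named, with each barrier counted from the separated molecules.

Start with the geometry's own level, where the climb comes out as a 10.3 kcal/mol barrier in electronic energy above the separated molecules at B3LYP-D3(BJ)/def2-SVP in the gas phase. What does the next level say? There you find a 21.5 kcal/mol barrier in electronic energy above the separated molecules at B3LYP/6-31G(d)//B3LYP-D3(BJ)/def2-SVP in the gas phase. Next in line stands a 13.2 kcal/mol barrier in electronic energy above the separated molecules at M06-2X/6-31G(d)//B3LYP-D3(BJ)/def2-SVP in the gas phase. With the other basis set, the calculation returns a 17.0 kcal/mol barrier in electronic energy above the separated molecules at M06-2X/def2-TZVP//B3LYP-D3(BJ)/def2-SVP in the gas phase. The final single point yields an 8.9 kcal/mol barrier in electronic energy above the separated molecules at PBE0-D3(BJ)/def2-SVP//B3LYP-D3(BJ)/def2-SVP in the gas phase.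

And the reaction energy? At the geometry's own level the product side gives a -50.1 kcal/mol reaction energy in electronic energy between the separate, relaxed molecules of the two sides at B3LYP-D3(BJ)/def2-SVP in the gas phase. Then comes a -38.0 kcal/mol reaction energy in electronic energy between the separate, relaxed molecules of the two sides at B3LYP/6-31G(d)//B3LYP-D3(BJ)/def2-SVP in the gas phase. The third level has a -55.2 kcal/mol reaction energy in electronic energy between the separate, relaxed molecules of the two sides at M06-2X/6-31G(d)//B3LYP-D3(BJ)/def2-SVP in the gas phase, and the fourth has a -48.7 kcal/mol reaction energy in electronic energy between the separate, relaxed molecules of the two sides at M06-2X/def2-TZVP//B3LYP-D3(BJ)/def2-SVP in the gas phase. The fifth shows a -60.2 kcal/mol reaction energy in electronic energy between the separate, relaxed molecules of the two sides at PBE0-D3(BJ)/def2-SVP//B3LYP-D3(BJ)/def2-SVP in the gas phase.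

Now the shifts of the barrier, in the same order of levels. In electronic energy in the gas phase, the change from B3LYP-D3(BJ)/def2-SVP to B3LYP/6-31G(d)//B3LYP-D3(BJ)/def2-SVP raises the barrier, counted from the separated molecules, by 11.2 kcal/mol. In electronic energy in the gas phase, the change from B3LYP-D3(BJ)/def2-SVP to M06-2X/6-31G(d)//B3LYP-D3(BJ)/def2-SVP raises the barrier, counted from the separated molecules, by 2.9 kcal/mol. In electronic energy in the gas phase, the change from B3LYP-D3(BJ)/def2-SVP to M06-2X/def2-TZVP//B3LYP-D3(BJ)/def2-SVP raises the barrier, counted from the separated molecules, by 6.7 kcal/mol. In electronic energy in the gas phase, the change from B3LYP-D3(BJ)/def2-SVP to PBE0-D3(BJ)/def2-SVP//B3LYP-D3(BJ)/def2-SVP lowers the barrier, counted from the separated molecules, by 1.4 kcal/mol.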